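In `O=[C:3]=[CH2:6].CCO[CH:1]=[CH2:2]>>CCO[C@@H:1]1[CH2:6][C:3](=O)[CH2:2]1` two bonds have to be made, C6-C1 and C3-C2, and no bond has to be broken. Two existing bonds change their order as well: C6-C3 drops to a single bond, and C2-C1 drops to a single bond. The partners are the ketene `[CH2:6]=[C:3]=O` and the ethyl vinyl ether `[CH2:2]=[CH:1]OCC`. In the ketene, C3 is the central carbon of the two cumulated double bonds: it carries the oxygen on one side and C6, a methylene end, on the other. In the ether, C1 carries the ethoxy group and one hydrogen, and C2 is the terminal methylene carbon. Reading the labels across the arrow gives the pairing. The methylene end of the ketene, C6, becomes attached to C1, the carbon that bears the ethoxy group, and the central carbon of the ketene, C3, becomes attached to the terminal carbon C2. Each partner thus brings two adjacent carbons, and the new bonds join these pairs end to end, so the chain C1, C6, C3, C2 closes on itself. The product `CCO[CH:1]1[CH2:6][C:3](=O)[CH2:2]1` is a cyclobutanone, a ring of four carbon atoms in which C3 is the carbonyl carbon and the methylene groups C6 and C2 flank it. C1 is bonded to both methylene groups and shares no bond with C3, so the ethoxy group stands on the ring carbon that is not adjacent to the carbonyl carbon. C3 keeps its double bond to oxygen as drawn, the ethoxy group stays on C1, and no hydrogen passes from one carbon to another. Every atom of both partners is found in the product, so the step is a plain addition of the two molecules. What remains is the height of the barrier on the way to this ring.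

No structure was relaxed in a solvent: each number there rests on single points at the gas-phase geometries and is set against the gas phase; energies are electronic, at B3LYP-D3(BJ)/def2-SVP, the barrier counted from the complex of the two partners; 0.5 kcal/mol or less counts as about the same. For this saddle point the calculation finds a barrier of 19.6 kcal/mol in the gas phase. In acetonitrile the conductor-like model lowers the barrier by 6.0 kcal/mol and SMD lowers it by 6.7 kcal/mol. In toluene the conductor-like model lowers the barrier by 3.1 kcal/mol and SMD lowers it by 3.7 kcal/mol. Of the two solvents in the conductor-like model, acetonitrile gives the lower barrier, by 2.9 kcal/mol. By charge is meant the IAO charge. The labelled atoms are C1, the carbon bearing the ethoxy group, C2, its methylene neighbour, C3, the ketene carbon bearing the oxygen, and C6, the methylene end of the ketene; at them C6-C1 and C3-C2 form, while C6-C3 and C2-C1 each drop to a single bond. At the transition state the labelled atoms bear about as much charge, signs aside, as at the reactant end of the path. Of every 100 steps computed alike whose labelled atoms bear about as much charge, signs aside, at the transition state, acetonitrile in the conductor-like model lowers the barrier in 54, leaves it about the same in 33 and raises it in 13: this step is one of the 54 with the lower barrier; in SMD acetonitrile lowers this step's barrier.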